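`CC[CH:8]=[N+:2]=[N-:6].N#C[C:4]#[C:3]C#N`

Let us start with the bonds that have to be made, and write them on the board by label. C8-C4 forms and N6-C3 forms. Nothing is drawn as breaking outright. The two molecules are `CC[CH:8]=[N+:2]=[N-:6]` and `N#C[C:4]#[C:3]C#N`, and what we want to reach is `CC[C@@H:8]1[N:2]=[N:6][C:3](C#N)=[C:4]1C#N`.

We read the structures as drawn. In the diazo compound, C8 carries the ethyl group and one hydrogen, it is double-bonded to N2, and N2 is double-bonded to the terminal N6; N2 bears the formal positive charge and N6 the negative one. In the other molecule, C4 and C3 share a triple bond and each carries a cyano group. In the product, C8-N2 drops to a single bond and C4-C3 drops to a double bond. The product is a five-membered ring running C8, N2, N6, C3, C4, and C8 has become a stereocentre. At the saddle point the reacting atoms form a ring of five atoms.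

So we have our questions. How high is the climb? Where on the path does the transition state lie? And do the two new bonds close as a pair, or one and then the other?

Two conventions go on the board now, and then we walk. For the energies, what follows is electronic energy at B3LYP-D3(BJ)/def2-SVP in the gas phase wherever nothing else is named, with each barrier counted from the complex of the two partners. For the bonding, by bond order is meant the Wiberg bond order in the IAO basis, by charge the IAO charge.

We set out from the reactant end and keep our eyes on the two gaps across which the ring has to close, the carbon-carbon one and the nitrogen-carbon one. In the calculation, at 26% of the stretch of the path in which the bonds change the electronic energy at B3LYP-D3(BJ)/def2-SVP in the gas phase is 7.9 kcal/mol above the complex of the two partners, with C8-C4 at 2.29 Å (bond order 0.24), N6-C3 at 2.47 Å (0.16).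

Where is the top, then? Here the transition state lies at 31% of the stretch of the path in which the bonds change. For its height, the computed path has a barrier in electronic energy above the complex of the two partners at B3LYP-D3(BJ)/def2-SVP in the gas phase that comes to 8.2 kcal/mol. A single-point energy on the same geometries yields a barrier in electronic energy above the complex of the two partners at ωB97M-V/def2-TZVP//B3LYP-D3(BJ)/def2-SVP in the gas phase that comes to 7.8 kcal/mol.

Now we move on past the saddle point towards the product end and look again at the same two contacts, and at where the energy stands relative to our starting complex. We find that at 74% of the stretch of the path in which the bonds change the electronic energy at B3LYP-D3(BJ)/def2-SVP in the gas phase is 17.9 kcal/mol below the complex of the two partners, with C8-C4 at 1.61 Å (bond order 0.89), N6-C3 at 1.94 Å (0.66).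

That leaves the question of sequence for the two ring-closing bonds. As for that, along the path C8-C4 changes before N6-C3.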